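`COC[C:2](COC)=[C:7]=O.C[C:8]#[CH:1]>>COC[C:2]1(COC)[C:7](=O)[C:8](C)=[CH:1]1`

`O=[C:7]=[C:2](Br)Br.C[C:8]#[CH:1]>>C[C:8]1=[CH:1][C:2](Br)(Br)[C:7]1=O`

One class holds both reactions shown: taken from left to right as drawn, either one is a [2+2] cycloaddition of a ketene with an alkyne to a cyclobutenone.

Both reactions have the same alkyne on the left-hand side, with a methyl group on C8 and a hydrogen on C1, and in both the partner beside it has C2 doubly bonded to C7. The left-hand side of each reaction is these two separate molecules. The right-hand side of each is one molecule, built around a four-membered ring of C2, C7, C8 and C1. That ring holds two bonds absent on the left-hand side: C2-C1 forms, and C7-C8 forms. The C2-C7 double bond drops to a single bond. C8-C1, a triple bond on the left-hand side, is a double bond on the right-hand side. The group on C2 is what separates the two reactions. The methoxymethyl member carries two methoxymethyl groups on C2, and the bromo member carries two bromine atoms there. C2 is itself one of the atoms whose bonds change, and the varied group stands directly on it on both sides of the reaction: on the left-hand side at the doubly bonded C2, on the right-hand side at the ring carbon joined to C7 and C1.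

The level B3LYP-D3(BJ)/def2-SVP and the gas phase are common to the four reaction energies; a reaction energy is, for both members, the difference between the separate, relaxed molecules of the two sides, left-hand side subtracted from right-hand side; the structures of reactants and products were optimised once, at B3LYP-D3(BJ)/def2-SVP, and their harmonic frequencies come from that level too; two reaction energies within 1.0 kcal/mol of each other are too close to call; otherwise the more negative one is named as the lower; free energy is meant at 298.15 K, with each molecule as an ideal gas at 1 atm; two molecules end as one in both reactions: translation and rotation are given up for vibration, a loss of entropy that the free energy counts and the electronic energy does not.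

Taken in electronic energy, the reaction energy is -43.4 kcal/mol in the methoxymethyl member's case and -54.4 kcal/mol in the bromo member's; the difference comes to 11.0 kcal/mol, and the lower value belongs to the bromo member.

In free energy, -27.4 kcal/mol is computed as the reaction energy of the methoxymethyl member, -39.4 kcal/mol as that of the bromo member: the bromo member is lower in reaction energy by 12.0 kcal/mol.

On paper, the bromo member's reaction forwards and the methoxymethyl member's backwards add up to an exchange, whose energy is the bromo member's reaction energy less the methoxymethyl member's.

The methoxymethyl member's reaction energy shifts by +16.0 kcal/mol between electronic energy and free energy; the bromo member's shifts by +15.0 kcal/mol; the difference between the two changes by 1.0 kcal/mol, from -11.0 kcal/mol to -12.0 kcal/mol.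

For this class the count runs over 63 pairs, which draw on 55 reactions: one reaction energy shifts by 15.6 kcal/mol and a pair's difference by 0.6 kcal/mol (median sizes); in eight pairs out of ten the difference changes by 1.5 kcal/mol at most; a lower member can be named in electronic energy in 57 pairs: in free energy the same member is lower in 54, the other in none, and the call is too close in 3; this pair was itself counted.

For one more pair from the class, the difference in electronic energy is kept as the estimate in free energy, with 1.5 kcal/mol either way covering eight cases out of ten; the lower member stays the lower in 54 of 57 pairs that can be ranked; for a single reaction energy the median shift is 15.6 kcal/mol, two times the difference's 0.6 kcal/mol or more; the counts compare one setting with the other and give no verdict on the harmonic treatment.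

Carried over unchanged, this pair's difference would be off by 1.0 kcal/mol, within the 1.5 kcal/mol allowed; the ranking is the same both times: the bromo member lies lower in electronic energy and in free energy.

How often such an estimate holds was counted on some computed cases of the class; for further cases it may hold less often.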